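`COC(OC)[C:1]1=[C:3](OC)[CH2:7][N:2]=[N:4][CH2:8]1>>COC(OC)[C:1]([C:3](OC)=[CH2:7])=[CH2:8].[N:4]#[N:2]`

`CO[C:3]1=[C:1](c2ccccn2)[CH2:8][N:4]=[N:2][CH2:7]1>>CO[C:3]([C:1](c1ccccn1)=[CH2:8])=[CH2:7].[N:4]#[N:2]`

Read from left to right, both reactions drawn here are of one class: each is a retro-Diels-Alder loss of dinitrogen from a 3,6-dihydropyridazine to a diene.

What stays the same in the dimethoxymethyl member and the 2-pyridyl member: the six-membered ring, read C1, C3, C7, N2, N4, C8 and back to C1. C7 and C8 are ring methylene carbons, each bonded to one nitrogen. N2 and N4 are joined by a double bond, C1 and C3 by another, and C3 carries a methoxy group. Two bonds break, C8-N4 and C7-N2, and no new pair of atoms gets bonded. The rest is a reshuffle of bonds already there: C8-C1 rises to a double bond, C3-C7 rises to a double bond, C1-C3 drops to a single bond, and N2-N4 ends as the triple bond of dinitrogen. The one change is the group on C1. In the dimethoxymethyl member it is a carbon carrying one hydrogen and two methoxy groups; in the 2-pyridyl member it is a pyridine ring, attached through the carbon next to its ring nitrogen. C1 is one bond away from C8, which loses N4. Each member leaves dinitrogen and an open-chain diene with methylene ends at C7 and C8, the methoxy group on C3 and the varied group on C1.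

At 1.0 kcal/mol or less a gap counts as too close to call; the numbers compared are electronic energies at B3LYP-D3(BJ)/def2-SVP; one set of geometries, from the gas phase, serves both media; the two barriers have one kind of zero: the reactant at its lowest located minimum.

The dimethoxymethyl member's barrier stands at 9.9 kcal/mol and the 2-pyridyl member's at 10.5 kcal/mol in the gas phase, a gap of 0.6 kcal/mol: too close to call.

The dimethoxymethyl member comes to a barrier of 11.8 kcal/mol in a conductor-like polarizable continuum model of acetonitrile, the 2-pyridyl member to one of 13.0 kcal/mol, a gap of 1.2 kcal/mol with the dimethoxymethyl member as the lower.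

The change from the gas phase to the conductor-like model of acetonitrile moves the dimethoxymethyl member's barrier by +1.9 kcal/mol and the 2-pyridyl member's by +2.5 kcal/mol; the gap, the 2-pyridyl member's barrier less the dimethoxymethyl member's, goes from +0.6 kcal/mol to +1.2 kcal/mol: a move of 0.6 kcal/mol.

Among 315 counted pairs that 253 reactions of the class form, the sizes of the moves have these medians: 1.9 kcal/mol for a barrier, 0.4 kcal/mol for a gap; for eight of ten gaps the move is 0.8 kcal/mol or less; where the gap is called in the gas phase, in 144 pairs, the order holds in the conductor-like model of acetonitrile in 124, turns in 1 and is too close to call in 19; this pair is among those counted.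

As for a further pair of this class, what the gap is in the gas phase serves as the estimate in the conductor-like model of acetonitrile, and 0.8 kcal/mol is what eight of ten keep within; a single barrier is another matter: its median move, 1.9 kcal/mol, is at least twice the gap's, 0.4 kcal/mol; the 0.8 kcal/mol comes from the spread of the gaps' moves and holds nothing of the error of the continuum model.

Here the gap moves by 0.6 kcal/mol and so lies within the 0.8 kcal/mol that eight of ten keep; and an order that cannot be called in the gas phase is called in the conductor-like model of acetonitrile: the lower barrier is the dimethoxymethyl member's.

How often such an estimate holds was counted on some computed cases of the class; for further cases it may hold less often.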